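When `CS[C:1](=[S:5])[O:8][C@H:2]1CCC[CH2:9]1>>CS[C:1]([SH:5])=[O:8].C1C[CH:2]=[CH:9]C1` is read from left to right, which of H9-S5, H9-C9 and C2-O8 has to be made, and which has to be broken?

The step drawn here, read from left to right, is a Chugaev elimination. H9-S5 has to be made, and H9-C9 and C2-O8 have to be broken.

The reactant, `CS[C:1](=[S:5])[O:8][CH:2]1CCC[CH2:9]1`, is built on a cyclopentane ring that carries O8 on C2. O8 is joined to C1, and C1 holds S5 by a double bond and also bears a methylthio group. C2 has one hydrogen and two ring carbons as its other partners. Its ring neighbour C9 is a methylene carbon, with H9 as one of its two hydrogens. S5 has C1 as its single partner on the reactant side.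

H9 passes from C9 to S5. C9-C2 rises to a double bond, O8-C1 rises to a double bond, and C1-S5 drops to a single bond. H9, S5, C1, O8, C2 and C9 make up a ring of six atoms at the transition state.

One product, `CS[C:1](=[O:8])[SH:5]`, has C1 bearing O8 by a double bond, the methylthio group and S5, and S5 carries the former H9. The other, `[CH:9]1=[CH:2]CCC1`, is cyclopentene, a five-membered ring whose double bond joins C2 and C9.

All energies are electronic energies in the gas phase; only the level of the energy changes: the geometries are those of B3LYP-D3(BJ)/def2-SVP; reaction energies are differences between the separate, relaxed molecules of the two sides. This step's reaction energy reads 12.9 kcal/mol at B3LYP-D3(BJ)/def2-SVP and 7.2 kcal/mol at B3LYP-D3(BJ)/def2-TZVP: the reaction energy shifts by -5.7 kcal/mol. Over 148 counted steps of this class, shifts run from -7.3 kcal/mol to -5.0 kcal/mol in eight cases of ten, with a median of -5.9 kcal/mol; this step is among those counted and lies inside that span. Given a further step of the class, the class's rule gives its reaction energy at B3LYP-D3(BJ)/def2-TZVP as the one at B3LYP-D3(BJ)/def2-SVP less 5.9 kcal/mol, usually to within 1.4 kcal/mol, as far as that span reaches from the median; such a margin covers the move from one level to the other and says nothing of the error left at the second. Applied to this step, the rule turns 12.9 kcal/mol into 7.0 kcal/mol (less 5.9 kcal/mol), where B3LYP-D3(BJ)/def2-TZVP gives 7.2 kcal/mol; the difference, 0.2 kcal/mol, is inside the margin.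

How often such an estimate holds was counted on some computed cases of the class; for further cases it may hold less often.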